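Notes on this one start from the groups on the reacting atoms, read off the drawing: `CS[c:7]1o[cH:9][cH:2][cH:6]1.N#C[C:4]#[C:8]C#N>>CS[C@@:7]12O[C@@H:9]([CH:2]=[CH:6]1)[C:8](C#N)=[C:4]2C#N`. As drawn, from left to right, this step is a Diels-Alder reaction with an alkyne as the dienophile. The left side has two molecules. One is a furan, `CS[c:7]1[cH:6][cH:2][cH:9]o1`, a five-membered ring with one oxygen. C7, a ring carbon next to that oxygen, bears a methylsulfanyl group, and C9, the ring carbon on the oxygen's other side, bears a hydrogen. C6 and C2 lie between them, and each bears a hydrogen. The other molecule, `N#C[C:4]#[C:8]C#N`, is an alkyne whose carbons C4 and C8 each bear a cyano group. The right side has one molecule, the bicycle `CS[C@:7]12[CH:6]=[CH:2][C@H:9](O1)[C:8](C#N)=[C:4]2C#N`. Its six-membered carbon ring runs C7, C6, C2, C9, C8, C4, and the oxygen bridges C7 and C9. Two bonds are new, C7-C4 and C9-C8. No bond is gone outright. C4-C8 is a triple bond in the alkyne and a double bond in the product. C7-C6 and C2-C9 each drop to a single bond, and C6-C2 rises to a double bond. In the product, C7 is bonded to sulfur, oxygen, C6 and C4, and C9 is bonded to hydrogen, oxygen, C2 and C8. Each reaction energy is taken between the separate, relaxed molecules of the two sides; both levels are run on one set of geometries, from B3LYP-D3(BJ)/def2-SVP; electronic energies in the gas phase are used throughout. This step's reaction energy is -16.0 kcal/mol at B3LYP-D3(BJ)/def2-SVP and -12.3 kcal/mol at B3LYP-D3(BJ)/def2-TZVP, a shift of +3.7 kcal/mol. In this class, with 121 steps counted, the median shift is +5.7 kcal/mol and eight of ten fall between +4.9 kcal/mol and +8.3 kcal/mol; this step, one of those counted, lies under that span. On a further step of the class, add 5.7 kcal/mol to the value at B3LYP-D3(BJ)/def2-SVP, and the result estimates that step's reaction energy at B3LYP-D3(BJ)/def2-TZVP, give or take 2.6 kcal/mol, as far as that span reaches from the median; what the margin covers is the shift's spread among the counted steps, not the error of either level. For this step the rule yields -16.0 kcal/mol plus 5.7 kcal/mol, that is -10.3 kcal/mol, where B3LYP-D3(BJ)/def2-TZVP gives -12.3 kcal/mol, 2.0 kcal/mol away, inside the margin; a step beyond the span's end nearer the median can still lie inside the margin, which is the span's longer side.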